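`O=[C:4]1N[N:2]=[CH:3]C[NH:9]1`

Question: what does replacing the hydrogen on C3 by a methyl group do to the barrier of this ring contraction, and what does each transition state look like?

Read the structures as drawn. The hydrogen member starts from `O=[C:4]1[NH:9]C[CH:3]=[N:2]N1`, the methyl member from `C[C:3]1=[N:2]N[C:4](=O)[NH:9]C1`. Both are six-membered rings in which C4 is the carbonyl carbon, N9 is a ring nitrogen bonded to C4, and C3 is doubly bonded to N2. The labelled reaction of the hydrogen member is `O=[C:4]1N[N:2]=[CH:3]C[NH:9]1>>O=[C:4]1N[N:2]1[C@H:3]1C[NH:9]1`. N9-C3 forms, C4-N2 forms and N9-C4 breaks, while C3-N2 drops to a single bond. The product holds two three-membered rings joined through C3-N2. The reacting atoms form a ring of four atoms at the transition state. The varied group sits directly on C3, an atom that receives a new bond.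

The forecaster reasoned that N9 attacks C3 as a nucleophile. It reasoned that a methyl group would feed electron density into the double bond and should make C3 a poorer target. The forecaster thought that the methyl group would also be harder to carry along than a hydrogen as C3 turns tetrahedral inside a small ring. It thought that methyl might steady positive character on C3, but it expected this effect to be outweighed. The hydrogen member was therefore expected to cross the easier barrier.

On conventions, what follows is electronic energy at ωB97M-V/def2-TZVP on geometries from B3LYP-D3(BJ)/def2-SVP in the gas phase wherever nothing else is named, with each barrier counted from the minimum at the reactant end of the path. For the pair, the calculation gives that the barrier in electronic energy above the minimum at the reactant end of the path at ωB97M-V/def2-TZVP//B3LYP-D3(BJ)/def2-SVP in the gas phase of the methyl member lies 1.5 kcal/mol below that of the hydrogen member. On the order of the two barriers: the blind forecast that the hydrogen member would have the lower barrier does not hold: the barrier in electronic energy above the minimum at the reactant end of the path at ωB97M-V/def2-TZVP//B3LYP-D3(BJ)/def2-SVP in the gas phase for the methyl member, 99.8 kcal/mol, is lower than that for the hydrogen member, 101.3 kcal/mol. On the size of the gap: the blind forecast of 2.5 kcal/mol for the gap by which the hydrogen member would lie below the other, both barriers taken in electronic energy above the minimum at the reactant end of the path at ωB97M-V/def2-TZVP//B3LYP-D3(BJ)/def2-SVP in the gas phase, came out 4.0 kcal/mol too large.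

Now the transition states; the bond orders are of Wiberg's kind, in the IAO basis and the charges are IAO charges, at B3LYP-D3(BJ)/def2-SVP. The bond to ask about at the substituted carbon is N9-C3. In the calculation, N9-C3 is further along than C4-N2 at the transition state of the hydrogen member, and N9-C3 is further along than N9-C4 at the transition state of the hydrogen member. Turning to the methyl member, at the transition state of the methyl member, C4-N2 is less advanced than N9-C3, and at the transition state of the methyl member, N9-C3 is further along than N9-C4. For the two bonds at C4, at the transition state of the methyl member, N9-C4 and C4-N2 are about equally far along. As to position along the path, the transition state is central in both members. Side by side, the two members are about the same in the share of its change in bond order that N9-C3 has made, the share of its change in bond order that C4-N2 has made, the share of its change in bond order that N9-C4 has made, the charge on N2, the charge on C4 and the charge on N9, all at the transition state. At the substituted carbon itself, the charge on C3 at the transition state of the hydrogen member, 0.11 e, is more negative than that at the transition state of the methyl member, 0.25 e. As for where the step ends, the reaction energy in electronic energy between the minima at the two ends of the path at ωB97M-V/def2-TZVP//B3LYP-D3(BJ)/def2-SVP in the gas phase for the hydrogen member, 68.7 kcal/mol, and that for the methyl member, 69.4 kcal/mol, are about the same.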